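`CN(C)C(=O)[C@:8]12[CH:10]=[CH:1][C@H:7]([CH2:6][CH2:9]1)[C:11](C#N)=[C:4]2C#N`

As drawn, a dimethylamide group sits on the bridgehead C8 and a cyano group on each of C4 and C11 in the reaction `CN(C)C(=O)[C@:8]12[CH:10]=[CH:1][C@H:7]([CH2:6][CH2:9]1)[C:11](C#N)=[C:4]2C#N>>CN(C)C(=O)[c:8]1[cH:10][cH:1][cH:7][c:11](C#N)[c:4]1C#N.[CH2:6]=[CH2:9]`. The step drawn here, read from left to right, is a retro-Diels-Alder loss of an alkene from a bicyclooctadiene to an arene.

The reactant `CN(C)C(=O)[C@:8]12[CH:10]=[CH:1][C@H:7]([CH2:6][CH2:9]1)[C:11](C#N)=[C:4]2C#N` has eight ring carbons, with C8 and C7 as its two bridgeheads and three two-carbon bridges between them. One bridge, C10 and C1, is an alkene unit with one hydrogen atom on each carbon. Another, C4 and C11, is an alkene unit with a cyano group on each carbon; C4 is bonded to C8, and C11 to C7. The third bridge, C9 and C6, is saturated and consists of two methylene groups, with C9 bonded to C8 and C6 to C7. C8 bears no hydrogen atom: its four bonds go to the carbonyl carbon of the dimethylamide group, C10, C4 and C9. C7 has bonds to one hydrogen atom, C1, C11 and C6. The two alkene bridges and the two bridgeheads make up one six-membered ring, which the saturated bridge spans.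

Two bonds break, C8-C9 and C7-C6, and these are the only links of the saturated bridge to the bridgeheads. C6-C9 rises to a double bond, and the two methylene carbons leave as ethene, `C=C`. In the six-membered ring, C8-C10, C8-C4, C1-C7 and C7-C11 each gain double-bond character, while C10-C1 and C11-C4, drawn as double bonds in the reactant, each lose double-bond character. New in `CN(C)C(=O)[c:8]1[cH:10][cH:1][cH:7][c:11](C#N)[c:4]1C#N` is the arene ring: C8 bears the dimethylamide group, the neighbouring C4 and C11 bear the cyano groups, and C10, C1 and C7 bear one hydrogen atom each.

B3LYP-D3(BJ)/def2-SVP for energies, geometries and harmonic frequencies alike, an ideal gas at 298.15 K and 1 atm; in this class one molecule passes through the saddle point, and barriers count from the reactant at its lowest located minimum. Added here are the changes in zero-point energy and thermal enthalpy and the entropy term, which is minus the temperature times the change in entropy. This reaction's barrier: 29.6 kcal/mol in electronic energy, 26.1 kcal/mol in free energy; the correction is -3.5 kcal/mol. The entropy term alone comes to -1.2 kcal/mol: a single molecule keeps its translation and nearly all its rotation on the way to the saddle point. In the 113 reactions counted for this class the median correction is -3.0 kcal/mol, four in five from -3.4 kcal/mol to -2.7 kcal/mol; here it lies under that range. For a further reaction of the class: its electronic barrier less 3.0 kcal/mol, margin 0.4 kcal/mol: enough in at least four of five counted reactions. Here: 29.6 kcal/mol less 3.0 kcal/mol leaves 26.6 kcal/mol, against 26.1 kcal/mol computed: 0.5 kcal/mol apart, outside the margin.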